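`C[C:3]#[C:7][CH2:4][O:9][S:6]C`

Three groups surround the reacting atoms of this small sulfur compound. A methyl group hangs on the alkyne carbon C3, a methylene carbon C4 links the other alkyne carbon C7 to oxygen O9, and another methyl group is on sulfur S6, which is bonded to O9. The reaction as drawn is `C[C:3]#[C:7][CH2:4][O:9][S:6]C>>C[C:3](=[C:7]=[CH2:4])[S@:6](C)=[O:9]`. As drawn, from left to right, this step is a [2,3]-sigmatropic rearrangement of a propargylic sulfenate to an allenyl sulfoxide.

Reading the two sides against each other, C3-S6 forms and C4-O9 breaks in the same step. C3-C7 drops from a triple to a double bond, while C7-C4 rises to a double bond and O9-S6 rises to a double bond. The reacting atoms C3, C7, C4, O9 and S6 form a ring of five atoms at the transition state. The product keeps both methyl groups, one on C3 and one on S6, and C4 becomes the methylene end of the allene.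

The forecaster reasoned that the oxygen-sulfur bond was weak. It reasoned that sulfur would bond readily to carbon. The forecaster expected a low barrier on that account. The forecaster reasoned that a strong sulfur-oxygen double bond and a carbon-sulfur single bond would more than repay the two single bonds lost. It thought the allene would be slightly less stable than the alkyne. The forecaster expected a clearly downhill step all the same.

How high is the climb, then? For the numbers, energies are given in electronic energy at ωB97M-V/def2-TZVP//B3LYP-D3(BJ)/def2-SVP in the gas phase and a barrier is counted from the minimum at the reactant end of the path, unless something else is named. The calculation finds a barrier of 23.8 kcal/mol at ωB97M-V/def2-TZVP//B3LYP-D3(BJ)/def2-SVP in the gas phase, in electronic energy, above the minimum at the reactant end of the path. On the height of that climb, the blind forecast of 14.0 kcal/mol for the barrier in electronic energy above the minimum at the reactant end of the path at ωB97M-V/def2-TZVP//B3LYP-D3(BJ)/def2-SVP in the gas phase turned out 9.8 kcal/mol too low.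

Zero-point motion comes in next, with a barrier of 22.1 kcal/mol at ωB97M-V/def2-TZVP//B3LYP-D3(BJ)/def2-SVP in the gas phase, in electronic energy with zero-point energy, above the minimum at the reactant end of the path. The enthalpy of activation is the heat content of the saddle point minus that of the starting minimum, vibrations and thermal motion included. For this step the figure is a barrier of 21.8 kcal/mol at ωB97M-V/def2-TZVP//B3LYP-D3(BJ)/def2-SVP in the gas phase, in enthalpy, above the minimum at the reactant end of the path. The free energy follows, with a barrier of 23.5 kcal/mol at ωB97M-V/def2-TZVP//B3LYP-D3(BJ)/def2-SVP in the gas phase, in free energy (harmonic, 1 atm), above the minimum at the reactant end of the path. Treating the soft vibrations by Grimme's method gives a barrier of 22.8 kcal/mol at ωB97M-V/def2-TZVP//B3LYP-D3(BJ)/def2-SVP in the gas phase, in free energy (low modes after Grimme, 1 atm), above the minimum at the reactant end of the path. Going from electronic energy to free energy (low modes after Grimme, 1 atm) at B3LYP-D3(BJ)/def2-SVP in the gas phase moves the barrier, counted from the minimum at the reactant end of the path, by 1.0 kcal/mol: the two values count as about the same. Changing the standard state of the harmonic figure gives a barrier of 23.5 kcal/mol at ωB97M-V/def2-TZVP//B3LYP-D3(BJ)/def2-SVP in the gas phase, in free energy (harmonic, 1 M), above the minimum at the reactant end of the path. The Grimme treatment on that standard state gives a barrier of 22.8 kcal/mol at ωB97M-V/def2-TZVP//B3LYP-D3(BJ)/def2-SVP in the gas phase, in free energy (low modes after Grimme, 1 M), above the minimum at the reactant end of the path.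

Now to where the step leads. The step closes with a reaction energy of -0.8 kcal/mol at ωB97M-V/def2-TZVP//B3LYP-D3(BJ)/def2-SVP in the gas phase, in electronic energy, between the minima at the two ends of the path. For the energy balance, the blind forecast of -14.0 kcal/mol for the reaction energy in electronic energy between the minima at the two ends of the path at ωB97M-V/def2-TZVP//B3LYP-D3(BJ)/def2-SVP in the gas phase turned out 13.2 kcal/mol too low. A second method returns a reaction energy of 8.6 kcal/mol at B3LYP-D3(BJ)/def2-SVP in the gas phase, in electronic energy, between the minima at the two ends of the path.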